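The groups on the reacting atoms can be read straight off the drawing: `CC(C)S(=O)(=O)[N:5]=[S@:2](C)[CH2:3][CH3:1]>>[CH2:1]=[CH2:3].CC(C)S(=O)(=O)[NH:5][S:2]C`. S2 carries a methyl group, an ethyl group and a double bond to N5. N5 carries, besides S2, a sulfonyl group, whose sulfur holds two oxygens and an isopropyl group. That sulfur bears no label in the drawing, and it stands one atom away from S2, with N5 between them. Within the ethyl group, C3 is the methylene carbon joined to S2 and C1 is the methyl end, with H1 one of its three hydrogens. The drawing gives S2 a fixed configuration, and no ring appears anywhere in it. The reactant is a single neutral molecule. In the one step drawn, H1 passes from C1 to N5: the H1-C1 bond breaks and the H1-N5 bond forms. In the same step the C3-S2 bond breaks, S2-N5 drops to a single bond, and C1-C3 rises to a double bond. Two molecules come out of the one: ethene, made of C1 and C3, and a neutral molecule in which N5 now bears the former H1 and S2 no longer bears the ethyl group.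

We have computed 40 reactions of this reaction's class ourselves and counted them into a card (a summary in numbers, counted over reactions of one class); as drawn, each of them is a syn elimination of a sulfilimine over five centres, the nitrogen taking the beta hydrogen, giving an alkene and a sulfenamide; all of them start from an N-acylsulfilimine with an ethyl group or a tert-butyl group on sulfur, or an N-sulfonylsulfilimine with an ethyl group or a tert-butyl group on sulfur. All energies here are electronic, at ωB97M-V/def2-TZVP//B3LYP-D3(BJ)/def2-SVP in the gas phase, and a barrier is measured from the minimum at the reactant end of the path. 33.9 kcal/mol is the card's median barrier, and 30.0 kcal/mol to 35.7 kcal/mol holds eight of ten of its barriers. With each member left out in turn, the median of the others misses its barrier by 1.7 kcal/mol on the mean and comes within two kcal/mol for 70% of them. The estimate for this reaction is 33.7 kcal/mol: the median of the members beside it. This reaction's own calculation finds a barrier of 34.3 kcal/mol. This reaction's barrier falls inside the span of eight of ten of the card's barriers. By 0.6 kcal/mol the estimate is too low: a miss smaller than the card's mean error, 1.7 kcal/mol. At the saddle point, in eight of ten of the card's reactions H1-N5 measures between 1.40 Å and 1.47 Å; the card's estimate is 1.43 Å, the calculated length 1.43 Å; in eight of ten of the card's reactions H1-C1 measures between 1.25 Å and 1.30 Å; the card's estimate is 1.28 Å, the calculated length 1.28 Å; in eight of ten of the card's reactions C3-S2 measures between 2.39 Å and 2.55 Å; the card's estimate is 2.41 Å, the calculated length 2.41 Å.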